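`c1cc([C@H:2]2[CH:4]=[CH:8][CH2:5][N:9]=[N:7]2)co1>>c1cc(/[CH:2]=[CH:4]/[CH:8]=[CH2:5])co1.[N:7]#[N:9]`

`c1coc([C@H:2]2[CH:4]=[CH:8][CH2:5][N:9]=[N:7]2)n1>>c1coc(/[CH:2]=[CH:4]/[CH:8]=[CH2:5])n1.[N:7]#[N:9]`

The two reactions drawn here belong to one class: read from left to right, each is a retro-Diels-Alder loss of dinitrogen from a 3,6-dihydropyridazine to a diene.

Same in the 3-furyl member and the oxazol-2-yl member: the ring and the bonds that change. Each reactant is a six-membered ring holding two adjacent nitrogens and one carbon-carbon double bond. Going round by label: C2 carries the group and one hydrogen and is a stereocentre; then come C4 and C8, joined by the ring's carbon-carbon double bond; then C5, a methylene; then N9 and N7, doubly bonded to each other, with N7 bonded back to C2. Two bonds break, C2-N7 and C5-N9, and no new bond forms between atoms that were apart. C4-C8 drops to a single bond, while C2-C4 and C8-C5 each rise to a double bond.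

The one change is the group on C2. In the 3-furyl member it is a furan ring, attached through a carbon that has no bond to the ring oxygen. In the oxazol-2-yl member it is an oxazole ring, attached through the carbon between the ring oxygen and the ring nitrogen. In both, the group sits directly on C2, an atom of the breaking bond C2-N7, and C5 keeps its two hydrogens. The products are dinitrogen, with N9-N7 drawn as a triple bond, and a diene with the group on C2, a trans C2-C4 double bond and C5 as its methylene end.

Both media are asked on one set of geometries, optimised in the gas phase; all barriers here are electronic energies from one level, B3LYP-D3(BJ)/def2-SVP; at 1.0 kcal/mol or less a gap counts as too close to call; for either member a barrier is the height above the reactant at its lowest located minimum.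

The 3-furyl member comes to a barrier of 5.8 kcal/mol in the gas phase, the oxazol-2-yl member to one of 4.7 kcal/mol, a gap of 1.1 kcal/mol with the oxazol-2-yl member as the lower.

The barriers in a conductor-like polarizable continuum model of acetonitrile are 6.6 kcal/mol for the 3-furyl member and 5.1 kcal/mol for the oxazol-2-yl member: the oxazol-2-yl member has the lower one, by 1.5 kcal/mol.

From the gas phase to the conductor-like model of acetonitrile the 3-furyl member's barrier moves by +0.8 kcal/mol and the oxazol-2-yl member's by +0.4 kcal/mol; the gap between the two, counted as the oxazol-2-yl member's barrier less the 3-furyl member's, changes from -1.1 kcal/mol to -1.5 kcal/mol, by 0.4 kcal/mol.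

Among 315 counted pairs that 253 reactions of the class form, barriers move by 1.9 kcal/mol in the median, gaps by 0.4 kcal/mol, each taken without its sign; in eight of ten pairs the gap moves by 0.8 kcal/mol at most; counted over the 144 pairs whose gap is called in the gas phase: the same order in the conductor-like model of acetonitrile in 124, the other order in 1, too close to call in 19; this pair is one of those counted.

Should a further pair of this class come up, what the gap is in the gas phase serves as the estimate in the conductor-like model of acetonitrile, and 0.8 kcal/mol is what eight of ten keep within; a single barrier is another matter: its median move, 1.9 kcal/mol, is at least twice the gap's, 0.4 kcal/mol; how true the continuum model is lies outside these numbers.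

For this pair the gap's move is 0.4 kcal/mol: within the 0.8 kcal/mol of eight in ten; the pair's order holds: the oxazol-2-yl member has the lower barrier in the gas phase and in the conductor-like model of acetonitrile.

How often such an estimate holds was counted on some computed cases of the class; for further cases it may hold less often.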